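I look at the drawing before anything else. The first reaction is `[CH2:3]=[O+:9][O-:7].Brc1ccc([CH:6]=[CH2:1])cc1>>Brc1ccc([C@H:6]2[CH2:3][O:9][O:7][CH2:1]2)cc1`. The second is `[CH2:3]=[O+:9][O-:7].c1csc([CH:6]=[CH2:1])c1>>c1csc([C@H:6]2[CH2:3][O:9][O:7][CH2:1]2)c1`. One molecule is the same in both: `[CH2:3]=[O+:9][O-:7]`, with a plus charge on O9 and a minus charge on O7. Its partner is `[CH2:1]=[CH:6]c1ccc(Br)cc1` in one member and `[CH2:1]=[CH:6]c1cccs1` in the other. What differs is the group on C6: 4-bromophenyl or 2-thienyl. C1 carries no such group. It is a methylene end, and so is C3.

I commit to the bonds. C3-C6 forms. O7-C1 forms. C3-O9 drops to a single bond. C6-C1 drops to a single bond. The product `Brc1ccc(C2COOC2)cc1` holds a five-membered ring. The change sits directly on an atom that gains a bond. That is the place to watch.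

What would the structures lead one to expect? The forecaster reasoned that the occupied pi orbital of the vinyl partner would donate into the other molecule. It reasoned that a more electron-rich partner should have a lower barrier. The forecaster judged the 2-thienyl group a better pi donor than a phenyl ring. It thought the bromine would withdraw electrons and donate only weakly. The forecaster expected the 2-thienyl member to have the lower barrier and guessed a definite gap between the two members.

Energies are given in electronic energy at ωB97M-V/def2-TZVP//B3LYP-D3(BJ)/def2-SVP in the gas phase, unless something else is named, and a barrier is counted from the separated molecules. The blind forecast that the 2-thienyl member would have the lower barrier does not hold: the barrier in electronic energy above the separated molecules at ωB97M-V/def2-TZVP//B3LYP-D3(BJ)/def2-SVP in the gas phase for the 2-thienyl member, -2.5 kcal/mol, is higher than that for the 4-bromophenyl member, -4.1 kcal/mol. Now the gap. The blind forecast of 2.0 kcal/mol for the gap by which the 2-thienyl member would lie below the other, both barriers taken in electronic energy above the separated molecules at ωB97M-V/def2-TZVP//B3LYP-D3(BJ)/def2-SVP in the gas phase, came out 3.6 kcal/mol too large. Read from one member to the other, the barrier in electronic energy above the separated molecules at ωB97M-V/def2-TZVP//B3LYP-D3(BJ)/def2-SVP in the gas phase of the 4-bromophenyl member lies 1.6 kcal/mol below that of the 2-thienyl member.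

I go to the transition states now. Both are endo. Bond orders are Wiberg bond orders in the IAO basis, at B3LYP-D3(BJ)/def2-SVP. I take the bonds one at a time. The changed group sits on C6. The bond to ask about is C3-C6. The 4-bromophenyl member shows lengths of 2.47 Å for C3-C6 and 2.36 Å for O7-C1 at the transition state of the 4-bromophenyl member. The 2-thienyl member shows lengths of 2.44 Å for C3-C6 and 2.31 Å for O7-C1 at the transition state of the 2-thienyl member. The two members are about the same in the C3-C6 distance, the mean share of their change in bond order that the two forming bonds have made and the synchronicity, all at the transition state.

Then I turn to O7-C1, at the methylene end. O7-C1 at the transition state of the 2-thienyl member, 2.31 Å, is shorter than that bond at the transition state of the 4-bromophenyl member, 2.36 Å.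

I weigh the two forming bonds against each other, one member at a time. At the transition state of the 4-bromophenyl member, O7-C1 and C3-C6 are about equally far along, and O7-C1 and C3-C6 are about equally far along at the transition state of the 2-thienyl member. Where on the path do these saddle points stand? The transition state is early in both members.

Where does the step end? The reaction energy in electronic energy between the separate, relaxed molecules of the two sides at ωB97M-V/def2-TZVP//B3LYP-D3(BJ)/def2-SVP in the gas phase for the 4-bromophenyl member, -68.9 kcal/mol, is lower than that for the 2-thienyl member, -67.7 kcal/mol.

I put one more pair of barriers beside the first pair. The barrier in electronic energy above the separated molecules at B3LYP-D3(BJ)/def2-SVP in the gas phase for the 4-bromophenyl member, -7.0 kcal/mol, is lower than that for the 2-thienyl member, -5.5 kcal/mol.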